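`CC(C)[CH:8]=[C:2]=O.COC(=O)OC[CH:3]=[O:4]>>COC(=O)OC[C@@H:3]1[C@H:8](C(C)C)[C:2](=O)[O:4]1`

`O=[C:2]=[CH:8]F.COC(=O)OC[CH:3]=[O:4]>>COC(=O)OC[C@@H:3]1[C@H:8](F)[C:2](=O)[O:4]1`

One class holds both reactions shown: taken from left to right as drawn, either one is a [2+2] cycloaddition of a ketene with a carbonyl compound to a beta-lactone.

The isopropyl member and the fluoro member start from the same aldehyde, in which C3 carries a double bond to O4 and a methylene group linked through oxygen to a methyl carbonate. On the left-hand side of each reaction this aldehyde stands beside a ketene, in which C2 has one double bond to C8 and another to its own oxygen. The right-hand side of each reaction is a single molecule built around a four-membered ring of three carbons and one oxygen. Two bonds are new on that side: C8-C3 forms between the ketene and the aldehyde, and C2-O4 forms between the same two partners. Of the double bonds on the left-hand side, C8-C2 drops to a single bond and C3-O4 drops to a single bond. The one group changed from one member to the other stands on C8: an isopropyl group in the isopropyl member, a fluorine atom in the fluoro member. On the left-hand side it sits on a ketene carbon whose bonds change, next to C2. On the right-hand side it sits on that same atom, now the ring carbon bonded to both C3 and C2.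

Reactants and products keep the structures optimised at B3LYP-D3(BJ)/def2-SVP, at whichever level their energy is computed; gas phase and electronic energy are common to the four reaction energies; a difference of 1.0 kcal/mol or less is too close to call; above that, the lower reaction energy is the more negative or less positive one; either member's reaction energy is a difference between the separate, relaxed molecules of the two sides: right-hand side less left-hand side.

For the reaction energy at B3LYP/def2-SVP the calculation returns -29.1 kcal/mol for the isopropyl member and -41.1 kcal/mol for the fluoro member; the two differ by 12.0 kcal/mol, with the fluoro member the lower.

At B3LYP-D3(BJ)/def2-SVP the isopropyl member shows a reaction energy of -35.3 kcal/mol, the fluoro member one of -44.8 kcal/mol: the fluoro member is lower in reaction energy by 9.5 kcal/mol.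

The difference, the fluoro member's reaction energy less the isopropyl member's, is itself a reaction energy: that of a formal exchange, the fluoro member's reaction run forwards and the isopropyl member's run backwards.

From B3LYP/def2-SVP to B3LYP-D3(BJ)/def2-SVP, -6.2 kcal/mol is the shift of the isopropyl member's reaction energy and -3.7 kcal/mol that of the fluoro member's; the difference was -12.0 kcal/mol and becomes -9.5 kcal/mol: a change of 2.5 kcal/mol.

The count for this class covers 461 pairs built from 357 reactions: one reaction energy shifts by 5.4 kcal/mol and a pair's difference by 0.9 kcal/mol (median sizes); in eight pairs out of ten the difference changes by 1.5 kcal/mol at most; a lower member is named at B3LYP/def2-SVP in 396 pairs; at B3LYP-D3(BJ)/def2-SVP that member stays lower in 379, gives way in none, and the call is too close in 17; that count includes this pair.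

Looking ahead to the next pair of this class, take the difference at B3LYP-D3(BJ)/def2-SVP to be its value at B3LYP/def2-SVP: within 1.5 kcal/mol of that value eight times out of ten; in 379 of the 396 ranked pairs the lower member stays the same; for a single reaction energy the median shift is 5.4 kcal/mol, two times the difference's 0.9 kcal/mol or more; what is measured is the change of level, not the error of either level.

Held against that rule, this pair's difference changes by 2.5 kcal/mol, outside the rule's 1.5 kcal/mol; at B3LYP/def2-SVP as at B3LYP-D3(BJ)/def2-SVP, the lower reaction energy belongs to the fluoro member.

How often such an estimate holds was counted on some computed cases of the class; for further cases it may hold less often.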